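`C1CC1[C:1]#[N+:9][O-:8].COB(OC)[C:7]#[CH:4]>>COB(OC)[c:7]1[o:8][n:9][c:1](C2CC2)[cH:4]1`

`C1CC1[C:1]#[N+:9][O-:8].COC[C:7]#[CH:4]>>COC[c:7]1[o:8][n:9][c:1](C2CC2)[cH:4]1`

Read from left to right, both reactions drawn here are of one class: each is a 1,3-dipolar cycloaddition of a nitrile oxide to an alkyne.

Both reactions start from the same nitrile oxide and make the same ring; the dimethoxyboryl member, drawn at the top, and the methoxymethyl member, drawn beneath it, differ in one group. The nitrile oxide has a cyclopropyl ring on C1, a triple bond from C1 to N9, and O8 on N9, with a formal plus charge on N9 and a formal minus charge on O8. The partner in each case is a terminal alkyne: C4 carries a hydrogen, and C7, at the other end of the triple bond, carries the group that is changed. Two bonds form, C1-C4 and O8-C7. Nothing breaks outright: C1 and N9 stay bonded, as do C4 and C7, and in the product neither pair is joined by a triple bond. The changed group sits directly on C7, an atom that gains a bond. In the dimethoxyboryl member, C7 is bonded to a boron carrying two methoxy groups; in the methoxymethyl member, it is bonded to a methylene carbon carrying one methoxy group. C1 keeps its cyclopropyl ring and C4 its hydrogen. Each product is an isoxazole, a ring of five atoms. Its ring runs O8, N9, C1, C4, C7 and back to O8.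

Every barrier below is an electronic energy at B3LYP-D3(BJ)/def2-SVP; both media are asked on one set of geometries, optimised in the gas phase; two barriers that lie 1.0 kcal/mol or less apart count as too close to call; the two barriers have one kind of zero: the separated molecules.

For the dimethoxyboryl member the barrier in the gas phase is 5.4 kcal/mol, for the methoxymethyl member it is 8.1 kcal/mol; the dimethoxyboryl member's is the lower by 2.7 kcal/mol.

In a conductor-like polarizable continuum model of toluene the barrier is 6.4 kcal/mol for the dimethoxyboryl member and 9.3 kcal/mol for the methoxymethyl member; the dimethoxyboryl member's is the lower by 2.9 kcal/mol.

Set against the gas phase, the conductor-like model of toluene moves the dimethoxyboryl member's barrier by +1.0 kcal/mol and the methoxymethyl member's by +1.2 kcal/mol; the methoxymethyl member's barrier less the dimethoxyboryl member's makes a gap of +2.7 kcal/mol before the change and of +2.9 kcal/mol after, a move of 0.2 kcal/mol.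

Over 101 counted pairs, made of 82 reactions of this class, a gap moves by 0.2 kcal/mol in the median where a barrier moves by 1.1 kcal/mol (sizes alone), and by 0.4 kcal/mol or less in eight pairs of ten; counted over the 51 pairs whose gap is called in the gas phase: the same order in the conductor-like model of toluene in 46, the other order in none, too close to call in 5; this pair is one of those counted.

With a further pair of the class in view, the gap in the gas phase stands for the gap in the conductor-like model of toluene, give or take 0.4 kcal/mol in eight cases of ten; a single barrier is another matter: its median move, 1.1 kcal/mol, is at least twice the gap's, 0.2 kcal/mol; how true the continuum model is lies outside these numbers.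

This pair's own move of the gap, 0.2 kcal/mol, lies within the 0.4 kcal/mol of eight in ten; the pair's order holds: the dimethoxyboryl member has the lower barrier in the gas phase and in the conductor-like model of toluene.

How often such an estimate holds was counted on some computed cases of the class; for further cases it may hold less often.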